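Here is the step in front of me: `CC/[C:3]([C:5](C)=[O:7])=[C:6](\C)[CH3:1]>>CC/[C:3](=[C:5](\C)[OH:7])[C:6](C)=[CH2:1]`. I start where the forecaster started, with the structures alone. The forecaster thought the hydrogen would have to pass through a bent, partly formed three-center arrangement. It reasoned that both pi systems would have to reorganize during that passage.

I want the atoms straight before I go on. H1 sits on C1, and C1 is a methyl carbon on C6. C6 is double-bonded to C3. C3 carries an ethyl group and C5. C5 carries a methyl group and the carbonyl oxygen O7. That is my reading, and I commit to it.

As drawn, from left to right, this step is a [1,5] sigmatropic shift of hydrogen from a methyl group, cis to the carbonyl group, to the oxygen of an enone or enal, giving a dienol.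

Now the bookkeeping. H1-C1 breaks. H1-O7 forms. C1-C6 rises to a double bond. C3-C5 rises to a double bond. C6-C3 drops to a single bond. C5-O7 drops to a single bond. The product is a hydroxyl compound with two carbon-carbon double bonds, one of them ending in a methylene end.

Back to the forecaster, and to the energy. The forecaster argued that a carbon-hydrogen bond would be traded for a weaker oxygen-hydrogen bond, a mistake in terms of average bond energies, by which the oxygen-hydrogen bond is the stronger and the cost lies in losing the carbonyl pi bond. It expected the tautomerization to the dienol to be uphill. The forecaster thought the extra alkyl groups would stabilize the dienol a little and would lower the barrier somewhat.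

Then the position of the saddle point. The forecaster reasoned that the transition state should sit past the midpoint because the dienol should lie above the ketone. The hydrogen should stand nearer to oxygen than to carbon. The breaking bond should be stretched well beyond its normal length, and the forming bond should still be appreciably elongated. The forecaster concluded that the transition state should be late.

That is the forecast. I turn to the calculation now.

Unless something else is named, barriers are counted from the minimum at the reactant end of the path and given in electronic energy, in the gas phase, at ωB97X-D/def2-TZVP//B3LYP-D3(BJ)/def2-SVP.

The saddle point has a single imaginary frequency of 1752i cm-1. The path runs in one stage.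

I take the two ends of the path next. Between them the calculation has a reaction energy that comes to 10.0 kcal/mol between the minima at the two ends of the path, in electronic energy at ωB97X-D/def2-TZVP//B3LYP-D3(BJ)/def2-SVP in the gas phase.

What does the medium do? The barrier, counted from the reactant at its lowest located minimum, rises by 1.1 kcal/mol on the way from the gas phase into a conductor-like polarizable continuum model of acetonitrile, at B3LYP-D3(BJ)/def2-SVP, in electronic energy. The barrier, counted from the reactant at its lowest located minimum, moves by 0.6 kcal/mol on the way from the gas phase into a conductor-like polarizable continuum model of toluene, at B3LYP-D3(BJ)/def2-SVP, in electronic energy: the two values count as about the same.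

How high is the climb in the gas phase? With the saddle point and the minima on both sides kept as optimised at B3LYP-D3(BJ)/def2-SVP, the barrier in electronic energy above the minimum at the reactant end of the path in the gas phase comes to 27.1 kcal/mol at B3LYP-D3(BJ)/def2-SVP, 32.8 kcal/mol at M06-2X/6-31G(d), 30.4 kcal/mol at ωB97X-D/6-311+G(d,p), 29.1 kcal/mol at ωB97X-D/def2-SVP and 30.0 kcal/mol at ωB97X-D/def2-TZVP. The blind forecast of 36.0 kcal/mol for the barrier in electronic energy above the minimum at the reactant end of the path at ωB97X-D/def2-TZVP//B3LYP-D3(BJ)/def2-SVP in the gas phase lies 6.0 kcal/mol over the calculated value.

On to the geometry, beginning with the bond that breaks. The optimised reactant has an H1-C1 distance of 1.10 Å at the reactant end of the path. The saddle point has an H1-C1 distance of 1.38 Å at the transition state. The forecast of 1.42 Å for H1-C1 is 0.04 Å longer than the calculated value and counts as a hit.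

Now the oxygen side of the hydrogen. In the calculation the saddle point carries an H1-O7 distance of 1.24 Å. The forecast of 1.24 Å for H1-O7 is exactly the calculated value and counts as a hit. The other end of the path has an H1-O7 distance of 0.97 Å at the product end of the path.

The motion itself comes next. H1-O7 makes up 54% of the stretching of the two forming and breaking bonds in the imaginary mode. H1-C1 makes up 46% of the stretching of the two forming and breaking bonds in the imaginary mode.

I need electron counts as well as distances. By bond order is meant the Wiberg bond order in the IAO basis, by charge the IAO charge, at B3LYP-D3(BJ)/def2-SVP.

I start with the migrating atom, which shows a charge of 0.16 e on H1 at the reactant end of the path beside a charge of 0.27 e on H1 at the transition state. The carbon it leaves shows a charge of -0.39 e on C1 at the reactant end of the path beside a charge of -0.47 e on C1 at the transition state. The oxygen it moves to shows a charge of -0.43 e on O7 at the reactant end of the path beside a charge of -0.43 e on O7 at the transition state.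

Now the bonds at the saddle point. The two that hold the hydrogen show an H1-C1 bond order of 0.43 and an H1-O7 bond order of 0.42. The carbon chain shows a C1-C6 bond order of 1.36, a C6-C3 bond order of 1.36 and a C3-C5 bond order of 1.35. The carbonyl bond shows a C5-O7 bond order of 1.40.

How far have the two bonds to hydrogen come? H1-C1 has covered 56% of the way to its product bond order. H1-O7 has covered 51% of the way to its product bond order. On average the two forming and breaking bonds stand at 54% of their change in bond order.

As for where the saddle point stands along the path, the blind forecast that the transition state would be late does not hold: the transition state is central.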